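Which groups sit on the reacting atoms? In `C[C@@H:5]1[C:2](c2cccc([N+](=O)[O-])c2)=[CH:1][CH2:7][S:9]1(=O)=O` the ring has five members: S9, C5, C2, C1 and C7. S9 carries two oxygens. C5 carries a methyl group and a hydrogen, C7 is a methylene, and both are bonded to S9. C2 bears a nitrophenyl ring and is doubly bonded to C1. The whole change, with its labels, is `C[C@@H:5]1[C:2](c2cccc([N+](=O)[O-])c2)=[CH:1][CH2:7][S:9]1(=O)=O>>C/[CH:5]=[C:2](\c1cccc([N+](=O)[O-])c1)[CH:1]=[CH2:7].O=[S:9]=O`. The step drawn here, read from left to right, is a cheletropic loss of sulfur dioxide from a 3-sulfolene to a diene. What has to change can be read from that drawing. C5-S9 and C7-S9 break, C5-C2 and C1-C7 rise to double bonds, and C2-C1 drops to a single bond.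

What should that cost? The forecaster expected the methyl group on C5 to stabilise that carbon in the transition state. It expected the aryl group on C2 to conjugate with the forming diene and to stabilise the product. It reasoned that both groups would ease the barrier slightly. The forecaster argued that sulfur dioxide and the conjugated diene would supply the driving force, but that two strong carbon-sulfur bonds would have to be paid for. The forecaster concluded that the reaction should be uphill.

Any number needs its terms named: the level is ωB97M-V/def2-TZVP//B3LYP-D3(BJ)/def2-SVP in the gas phase and the energies are given in electronic energy, unless something else is named; a barrier is counted from the reactant at its lowest located minimum. How high, then, is the saddle point? The calculation arrives at a barrier in electronic energy above the reactant at its lowest located minimum at ωB97M-V/def2-TZVP//B3LYP-D3(BJ)/def2-SVP in the gas phase that comes to 32.2 kcal/mol. The blind forecast of 31.0 kcal/mol for the barrier in electronic energy above the reactant at its lowest located minimum at ωB97M-V/def2-TZVP//B3LYP-D3(BJ)/def2-SVP in the gas phase lies 1.2 kcal/mol under the calculated value and counts as a hit.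

A sceptic asks next where that count starts. The minimum at the reactant end of the path serves as a starting point of its own, with a barrier in electronic energy above the minimum at the reactant end of the path at ωB97M-V/def2-TZVP//B3LYP-D3(BJ)/def2-SVP in the gas phase that comes to 32.3 kcal/mol.

Is the figure tied to the method? The structures can stay while the method changes. Keeping the structures of the saddle point and of the minima on both sides as B3LYP-D3(BJ)/def2-SVP gave them, the barrier in electronic energy above the reactant at its lowest located minimum in the gas phase is 19.3 kcal/mol at B3LYP-D3(BJ)/def2-SVP, 22.5 kcal/mol at B3LYP/6-31G(d), 24.1 kcal/mol at B3LYP-D3(BJ)/def2-TZVP, 26.3 kcal/mol at PBE0-D3(BJ)/def2-SVP and 32.2 kcal/mol at ωB97M-V/def2-TZVP. Three of these entries can also be read against the level that supplied the geometries. Taking them in turn, set against B3LYP-D3(BJ)/def2-SVP, B3LYP/6-31G(d)//B3LYP-D3(BJ)/def2-SVP raises the barrier, counted from the reactant at its lowest located minimum, by 3.2 kcal/mol, both in electronic energy in the gas phase. Second, set against B3LYP-D3(BJ)/def2-SVP, B3LYP-D3(BJ)/def2-TZVP//B3LYP-D3(BJ)/def2-SVP raises the barrier, counted from the reactant at its lowest located minimum, by 4.8 kcal/mol, both in electronic energy in the gas phase. Third, set against B3LYP-D3(BJ)/def2-SVP, PBE0-D3(BJ)/def2-SVP//B3LYP-D3(BJ)/def2-SVP raises the barrier, counted from the reactant at its lowest located minimum, by 7.0 kcal/mol, both in electronic energy in the gas phase.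

Where does the step lead, once the bonds to sulfur are gone? The path has a reaction energy of 14.1 kcal/mol in electronic energy between the minima at the two ends of the path at ωB97M-V/def2-TZVP//B3LYP-D3(BJ)/def2-SVP in the gas phase. The step also has a reaction energy of 1.3 kcal/mol in electronic energy between the minima at the two ends of the path at B3LYP-D3(BJ)/def2-SVP in the gas phase. The calculation reports a reaction energy of 17.4 kcal/mol in electronic energy between the separate, relaxed molecules of the two sides at ωB97M-V/def2-TZVP//B3LYP-D3(BJ)/def2-SVP in the gas phase. The blind forecast of 9.0 kcal/mol for the reaction energy in electronic energy between the separate, relaxed molecules of the two sides at ωB97M-V/def2-TZVP//B3LYP-D3(BJ)/def2-SVP in the gas phase lies 8.4 kcal/mol under the calculated value.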